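The forecaster saw the structures, the bonds that change, the level of theory and the medium, and it saw no number of the calculation. Drawn with labels on the reacting atoms, the step is `CN(C(=O)C[C@@H](C[C@@H](O)CN)N)N(C)C[C@:8]([NH2+:7]CCC)([O-:9])OC.[nH:3]1[c:2](cccc1)=[O:5]>>CCC[NH:7][C@@:8](CN(N(C(=O)C[C@H](N)C[C@H](CN)O)C)C)([OH:9])OC.[n:3]1cccc[c:2]1[OH:5]`. The change drawn is a proton relay via 2-pyridone that turns a zwitterionic tetrahedral adduct into the neutral one. In the substrate, C8 bears O9 with a negative formal charge, N7 with a positive formal charge and the hydrogen H7, a methoxy group and a carbon chain. In the pyridone, H3 sits on the ring nitrogen N3, and O5 is the carbonyl oxygen on C2. The bonds O9-H3 and H7-O5 form, and N7-H7 and N3-H3 break.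

The forecaster reasoned that the oxyanion on C8 would be a strong base and the ammonium at N7 a strong acid. The barrier should be small because little heavy-atom motion would be needed and the cyclic geometry should suit both moving protons. Zero-point loss in the stretches of those protons should lower it further, and the free-energy correction should be minor. The forecaster argued that the oxyanion would drive the relay. H3 should therefore stand beyond its midpoint at the saddle point and lean toward O9, with N3-H3 stretched and O9-H3 forming. The forecaster pictured a nearly shared proton and expected the greater basicity of the oxyanion to set its asymmetry.

The source of the energies and structures is OrbMol v2 (a neural network potential). The zero is the reactant-side minimum, in gas-phase free energy (298 K, 1 atm, low modes treated after Grimme); at the start of the path the molecules form one complex. The calculation yields a barrier of 1.8 kcal/mol. The blind forecast of 3.0 kcal/mol for the barrier came out 1.2 kcal/mol too high. For the step as a whole there is a reaction energy of -3.5 kcal/mol between the path's two minima, with the products together as one complex. The start is one located arrangement of the partners, in one conformer, which need not be the lowest.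

Now the geometry around the two protons. The reactant has N7-H7 measuring 1.05 Å in the path's first minimum and N3-H3 at 1.05 Å at the reactant end. The products have O9-H3 at 0.99 Å at the product end and H7-O5 at 1.00 Å at the product end. Wiberg bond orders were computed with GFN2-xTB. Around H7 the saddle point shows a bond order of 0.68 for N7-H7 in the transition structure and a bond order of 0.21 for H7-O5. Around H3 it shows a bond order of 0.39 for N3-H3 and a bond order of 0.48 for O9-H3. The two carbon-oxygen bonds of the relay appear with a bond order of 1.11 for C8-O9 and a bond order of 1.38 for O5-C2. In the optimised saddle point, H7 lies between its two partners with N7-H7 of length 1.11 Å at the saddle and H7-O5 at 1.46 Å at the saddle point. The ring nitrogen and H3 stand apart with N3-H3 of length 1.32 Å in the transition structure. The forecast of 1.32 Å for N3-H3 came out right to the printed digit. On the side of the substrate, the same structure has O9-H3 at 1.18 Å in the transition state. The forecast of 1.18 Å for O9-H3 came out right to the printed digit. The potential approximates ωB97M-V/def2-TZVPD. A shift fitted to DFT on like steps lowered the energy of the saddle point by three tenths of a kcal/mol.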